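`C[CH:2]([C:1](=O)O)[CH:8](N)[CH3:3]`

Four atoms carry every change in this step: C1, C2, C8 and C3, which at the saddle point form a ring of four atoms. In the reactant `C[CH:2]([C:1](=O)O)[CH:8](N)[CH3:3]`, C2 bears the carboxyl carbon C1, its neighbour C8 bears the amino group and the methyl carbon C3, and C2 is joined to C8 by a single bond.

What has to happen to these four atoms? The bond C2-C1 breaks and the bond C8-C3 breaks. The methyl carbon and the carboxyl carbon then find each other, and C3-C1 forms. Between the two carbons left behind, C2-C8 rises to a double bond. The products are the enamine `C/C=C/N` and acetic acid `CC(=O)O`.

How high is the barrier of such an exchange, in which two carbon-carbon bonds are given up within one small ring? An energy needs its convention before it is named: unless something else is named, an energy here is an electronic energy at B3LYP-D3(BJ)/def2-SVP in the gas phase, and a barrier is counted from the minimum at the reactant end of the path. The saddle point and the minima on both sides of it were optimised at that level, and the search there leads to a barrier in electronic energy above the minimum at the reactant end of the path at B3LYP-D3(BJ)/def2-SVP in the gas phase that comes to 80.8 kcal/mol. What do the two products cost against the reactant? The same optimisation yields a 14.1 kcal/mol reaction energy in electronic energy between the minima at the two ends of the path at B3LYP-D3(BJ)/def2-SVP in the gas phase.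

What does the number become with the dispersion term left out, as single points on the same structures? The result is a barrier in electronic energy above the minimum at the reactant end of the path at B3LYP/def2-SVP//B3LYP-D3(BJ)/def2-SVP in the gas phase that comes to 81.2 kcal/mol. As for the shift, in electronic energy in the gas phase, the change from B3LYP-D3(BJ)/def2-SVP to B3LYP/def2-SVP//B3LYP-D3(BJ)/def2-SVP moves the barrier, counted from the minimum at the reactant end of the path, by 0.5 kcal/mol, which counts as about the same. For the two ends of the path this level has an 11.6 kcal/mol reaction energy in electronic energy between the minima at the two ends of the path at B3LYP/def2-SVP//B3LYP-D3(BJ)/def2-SVP in the gas phase.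

And what comes from the third level, again as single points on the same structures? Here the calculation finds a barrier in electronic energy above the minimum at the reactant end of the path at ωB97M-V/def2-TZVP//B3LYP-D3(BJ)/def2-SVP in the gas phase that comes to 83.4 kcal/mol. The ends of the path are separated by a 16.5 kcal/mol reaction energy in electronic energy between the minima at the two ends of the path at ωB97M-V/def2-TZVP//B3LYP-D3(BJ)/def2-SVP in the gas phase. Against the level of the geometries, in electronic energy in the gas phase, the change from B3LYP-D3(BJ)/def2-SVP to ωB97M-V/def2-TZVP//B3LYP-D3(BJ)/def2-SVP raises the barrier, counted from the minimum at the reactant end of the path, by 2.7 kcal/mol.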